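Which groups sit on the reacting atoms can be read off the reaction as drawn: `c1ccc([N:8]=[C:7]=[N:4]c2ccccn2)nc1.[O:3]=[CH:6][OH:2]>>c1ccc([NH:8]/[C:7](=[N:4]/c2ccccn2)[O:3][CH:6]=[O:2])nc1`. The step drawn here, read from left to right, is an addition of a carboxylic acid to a carbodiimide over a ring of six, giving the O-acylisourea. On the left, the carbodiimide has C7 between two nitrogens, with a double bond to N8 and another to N4, and C7 bears no hydrogen. N8 and N4 each carry a pyridine ring, joined through the ring carbon next to the ring nitrogen. The second molecule on the left is formic acid. Its carbon, C6, bears one hydrogen, a double bond to O3 and a single bond to the hydroxyl oxygen O2, and O2 carries H2. The right side holds one molecule. Two bonds are new there: C7-O3 joins the carbonyl oxygen of the acid to the carbon of the carbodiimide, and N8-H2 places a hydrogen on one of the two nitrogens. One bond is gone: O2-H2 breaks, and H2 passes from O2 to N8. N8-C7 drops to a single bond. O3-C6 drops to a single bond, and C6-O2 rises to a double bond. The oxygen that was the hydroxyl oxygen of the acid is now the carbonyl oxygen of a formyl group, and that group stands on O3. In the product, C7 has three neighbours: O3, N8 and N4. N8 bears the former H2, C7 and its pyridine ring. N4 is bound to C7 by a double bond and bears the other pyridine ring. The energies are electronic, in the gas phase; by reaction energy is meant the difference between the separate, relaxed molecules of the two sides; one set of geometries, optimised at B3LYP-D3(BJ)/def2-SVP, serves both levels. For this step the calculation gives a reaction energy of -15.4 kcal/mol at B3LYP/def2-SVP and of -22.2 kcal/mol at B3LYP-D3(BJ)/def2-SVP; the shift is -6.8 kcal/mol. Over 71 counted steps of this class, shifts run from -6.2 kcal/mol to -4.8 kcal/mol in eight cases of ten, with a median of -5.4 kcal/mol; not among those counted, this step lies under that span. With a further step of this class in hand, the estimate of the reaction energy at B3LYP-D3(BJ)/def2-SVP is the value at B3LYP/def2-SVP less 5.4 kcal/mol; 0.8 kcal/mol is the margin (how far that span reaches from its median); the margin is on the shift between the two levels alone, not on how accurate either level is. Worked on this step, -15.4 kcal/mol less 5.4 kcal/mol makes -20.8 kcal/mol; the calculation at B3LYP-D3(BJ)/def2-SVP has -22.2 kcal/mol, a gap of 1.4 kcal/mol, outside the margin; if the 5.4 kcal/mol is left out, the gap comes to 6.8 kcal/mol.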